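`C[N+:8]([B-:9](F)(F)[CH2:5][C:7](c1cccc(C#N)c1)=[CH2:2])=[CH2:1]>>C[N:8]([B:9](F)F)[CH2:1][CH2:2][C:7](c1cccc(C#N)c1)=[CH2:5]`

`CCC[C:7](=[CH2:2])[CH2:5][B-:9](F)(F)[N+:8](C)=[CH2:1]>>CCC[C:7]([CH2:2][CH2:1][N:8](C)[B:9](F)F)=[CH2:5]`

Each of the two reactions drawn here, read from left to right, is a transfer of the allyl group from boron to the imine carbon within the adduct of an allylborane with an imine, over a ring of six, giving an aminoborane.

The 3-cyanophenyl member and the propyl member share one core. N8 bears a methyl group, is doubly bonded to the methylene carbon C1 and carries a formal positive charge. N8 is also bonded to B9, which holds two fluorine atoms and a formal negative charge. B9 is bonded to the methylene carbon C5, C5 is bonded to C7, and C7 is doubly bonded to the terminal methylene carbon C2. In both members, C2-C1 forms and C5-B9 breaks. In the same step, C7-C5 rises to a double bond, C2-C7 drops to a single bond and N8-C1 drops to a single bond. The one group that differs sits on C7. In the 3-cyanophenyl member it is a benzene ring bonded to C7, with the cyano group meta to the point of attachment; in the propyl member it is an unbranched chain of three carbons. C7 is bonded to both C2, which takes up the new bond, and C5, which parts from boron. Each product is a neutral aminoborane. Its N8 bears the methyl group, B9 with its two fluorine atoms, and C1; a chain runs from C1 through C2 to C7, which carries the varied group and is doubly bonded to C5, now a terminal methylene carbon.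

Both levels use one set of geometries, optimised at B3LYP-D3(BJ)/def2-SVP; both members' barriers are counted from the reactant at its lowest located minimum; electronic energy and the gas phase apply to every barrier here; a gap is called only where it is larger than 1.0 kcal/mol. The members are compared by their boat transition states, and the chair ones are left out.

At B3LYP-D3(BJ)/def2-SVP the calculation gives 13.6 kcal/mol for the 3-cyanophenyl member and 11.8 kcal/mol for the propyl member: the two lie 1.8 kcal/mol apart, and the propyl member has the lower barrier.

At ωB97M-V/def2-TZVP, the 3-cyanophenyl member has a barrier of 18.0 kcal/mol and the propyl member one of 15.6 kcal/mol; the propyl member's is the lower by 2.4 kcal/mol.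

Going from B3LYP-D3(BJ)/def2-SVP to ωB97M-V/def2-TZVP, the barrier of the 3-cyanophenyl member moves by +4.4 kcal/mol, that of the propyl member by +3.8 kcal/mol: the gap (the propyl member's barrier less the 3-cyanophenyl member's) goes from -1.8 kcal/mol to -2.4 kcal/mol and so moves by 0.6 kcal/mol.

With 101 pairs of 97 reactions of this class counted, a single barrier moves by a median of 4.1 kcal/mol, the gap of a pair by a median of 0.4 kcal/mol, signs left aside; eight of ten gaps stay within 0.7 kcal/mol; where the gap is called at B3LYP-D3(BJ)/def2-SVP, in 71 pairs, the order holds at ωB97M-V/def2-TZVP in 70, turns in none and is too close to call in 1; the count takes in this pair too.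

If a further pair of this class is in question, carry the gap over from B3LYP-D3(BJ)/def2-SVP to ωB97M-V/def2-TZVP unchanged and allow 0.7 kcal/mol, which covers eight cases of ten; the barriers themselves move at least twice as far: 4.1 kcal/mol in the median against 0.4 kcal/mol; these numbers are on the change of level alone, not on how true either level is.

This pair's own move of the gap, 0.6 kcal/mol, lies within the 0.7 kcal/mol that covers eight cases of ten; the pair's order holds: the propyl member has the lower barrier at B3LYP-D3(BJ)/def2-SVP and at ωB97M-V/def2-TZVP.

How often such an estimate holds was counted on some computed cases of the class; for further cases it may hold less often.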